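`CC(=O)N[C@@H]1CCC[C@H](C(=O)Nc2nc[c:9]([Cl:7])[c:8](-[c:6]3[cH:4]nc4[n:10]3[CH2:3]CCC4)[cH:1]2)C1`

The answer begins with two aromatic rings, a pyridine and an imidazole, joined by a single bond from C8 to C6 in `CC(=O)N[C@@H]1CCC[C@H](C(=O)Nc2nc[c:9]([Cl:7])[c:8](-[c:6]3[cH:4]nc4[n:10]3[CH2:3]CCC4)[cH:1]2)C1`. The imidazole shares N10 and the neighbouring ring carbon with a further six-membered ring of saturated carbons. Elsewhere on the pyridine, a ring carbon bears an amide nitrogen, and that amide leads to a cyclohexane carrying an acetylamino group. Read off the drawing, the moving part is C6-C8, the link between the pyridine and the imidazole.

The step is the passage of two joined aromatic rings through one plane. Around C6-C8, N10 belongs to a fused ring, C4 bears a hydrogen, C9 bears a chlorine and C1 bears a hydrogen. The origin of the structures and energies is OrbMol v2 (a neural network potential).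

The forecaster noted that each ring offered one bulky and one small flanking position, and took the flat form pairing large with small, with the methylene beside N10 facing H1 and H4 facing the chlorine. The other passage, the forecaster reasoned, would press the methylene into the chlorine and cost far more. Two contacts still tightened in the flat form, yet the splayed outer angles of the five-membered ring were judged to relieve both, and the somewhat acidic H4 was thought to make its contact with chlorine partly attractive. Conjugation between the electron-rich imidazole and the electron-poor pyridine was counted as further help to the flat form, and in-plane bending of the chlorine with widening at C8 and C6 was left to absorb the rest, which pointed to a modest barrier. The start was pictured as clearly twisted, with the chlorine and the methylene resisting coplanarity while conjugation pulled back from perpendicular. The distant amide and cyclohexane portion was given no real part.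

Turning to the calculation, at the transition state N10 faces C1 and C4 faces C9. The twist of one ring against the other is about 40° at the start, 6° at the saddle and about 45° at the end. On the twist at the start the forecaster gave 56°, which is about 16° too wide. The potential was trained to match ωB97M-V with def2-TZVPD. At the saddle point the torsion angle N10-C6-C8-C9 comes to -172°. The contacts come next: where N10 passes C1, the nearest approach is H3···H1 at 1.79 Å, and where C4 passes C9, the nearest approach is H4···Cl7 at 2.44 Å. The remaining geometry reads as follows: at the start C6-C8 is 1.46 Å, at the transition state 1.47 Å, at the end 1.46 Å. The angle C6-C8-C9 is 124° at all three points.

Gas-phase electronic energy is meant, measured from the starting minimum. The passage costs a barrier of 4.9 kcal/mol. The path began from a single initial conformer. For the barrier the forecast was 5.0 kcal/mol, 0.1 kcal/mol too high. End minus start is 0.3 kcal/mol, too little to call one the lower. The passage with N10 facing C9 was not computed.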